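`CCc1cccc([C:1]#[N+:3][S-:6])c1.Cl[C:2]#[CH:9]>>CCc1cccc(-[c:1]2[n:3][s:6][cH:9][c:2]2Cl)c1`

`CCc1cccc([C:1]#[N+:3][S-:6])c1.Br[C:2]#[CH:9]>>CCc1cccc(-[c:1]2[n:3][s:6][cH:9][c:2]2Br)c1`

One class holds both reactions shown: taken from left to right as drawn, either one is a 1,3-dipolar cycloaddition of a nitrile sulfide to an alkyne.

The chloro member and the bromo member differ in one atom, the halogen on C2: chlorine in the chloro member, bromine in the bromo member. On the left-hand side of each reaction stand two molecules. One is the nitrile sulfide, common to both members, in which C1 carries an ethylphenyl group and is joined to N3, which carries S6. The other is an alkyne of two carbons, chloroethyne in the chloro member and bromoethyne in the bromo member, with the halogen on C2 and a hydrogen on C9. On the right-hand side of each reaction stands one molecule. Its new five-membered ring holds three carbons, one nitrogen and one sulfur. Two bonds are new on the right-hand side: C1-C2 forms and S6-C9 forms. No bond between labelled atoms is gone, whereas C1-N3 and C2-C9, both drawn triple on the left-hand side, are ring bonds on the right-hand side. The changed group stands directly on an atom whose bonds change, on both sides: on the left-hand side on C2, one end of the alkyne; on the right-hand side on C2 as a ring carbon bonded to C1 and C9.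

Neither the kind of energy nor the medium changes: each number is an electronic reaction energy in the gas phase; a reaction energy is, for both members, the difference between the separate, relaxed molecules of the two sides, left-hand side subtracted from right-hand side; at neither level is a structure relaxed again: reactants and products stand as optimised at B3LYP-D3(BJ)/def2-SVP; reaction energies are ranked with their signs, the more negative being the lower, and not ranked at 1.0 kcal/mol or less apart. The chloro member has a reaction energy of -75.2 kcal/mol at B3LYP/def2-SVP, the bromo member one of -74.0 kcal/mol, so that the chloro member lies 1.2 kcal/mol lower. The chloro member's reaction energy at B3LYP-D3(BJ)/def2-SVP amounts to -83.4 kcal/mol, the bromo member's to -82.9 kcal/mol; the two differ by 0.5 kcal/mol: too close to call. The bromo member's reaction energy less the chloro member's equals the energy of an exchange on paper, in which the bromo member's reaction runs forwards and the chloro member's backwards. The shifts from B3LYP/def2-SVP to B3LYP-D3(BJ)/def2-SVP are -8.2 kcal/mol (the chloro member) and -8.9 kcal/mol (the bromo member); that takes the difference from +1.2 kcal/mol to +0.5 kcal/mol: a change of 0.7 kcal/mol. The count for this class covers 363 pairs built from 281 reactions: the median shift of a reaction energy is 8.2 kcal/mol in size, the median change of a difference 0.3 kcal/mol; eight in ten differences change by 0.9 kcal/mol or less; for the 216 pairs that can be ranked at B3LYP/def2-SVP, the ranking at B3LYP-D3(BJ)/def2-SVP is the same in 176, reversed in none and too close to call in 40; that count includes this pair. For one more pair from the class, take the difference as it stands at B3LYP/def2-SVP and use that value at B3LYP-D3(BJ)/def2-SVP: eight pairs out of ten stay within 0.9 kcal/mol; the ranking is kept in 176 of 216 ranked pairs; the 0.3 kcal/mol of a difference compares with 8.2 kcal/mol for a reaction energy on its own: at least double; the accuracy of either level is not what these counts test. The rule, applied to this pair, misses by 0.7 kcal/mol, within the 0.9 kcal/mol allowed; at B3LYP/def2-SVP the lower reaction energy belongs to the chloro member; at B3LYP-D3(BJ)/def2-SVP the call is too close.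

How often such an estimate holds was counted on some computed cases of the class; for further cases it may hold less often.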